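`C/[N:7]=[CH:9]/[CH:5]=[C:2](/[N+](=O)[O-])[CH3:4]>>C[NH:7]/[CH:9]=[CH:5]\[C:2]([N+](=O)[O-])=[CH2:4]`

`C/[N:7]=[CH:9]/[CH:5]=[C:2](/C1CCCC1)[CH3:4]>>C[NH:7]/[CH:9]=[CH:5]\[C:2](C1CCCC1)=[CH2:4]`

The two reactions drawn here belong to one class: read from left to right, each is a [1,5] sigmatropic shift of hydrogen from a methyl group, cis to the imine carbon and facing the lone pair of nitrogen, to the nitrogen of a 1-azadiene, giving a dienamine.

The nitro member and the cyclopentyl member share one chain. A methyl group sits on N7, N7 is double-bonded to C9, C9 is single-bonded to C5, C5 is double-bonded to C2, and C2 carries the methyl carbon C4, which holds the hydrogen H4. In both reactions, H4-N7 forms and H4-C4 breaks. Along the chain, C4-C2 rises to a double bond, C5-C9 rises to a double bond, C2-C5 drops to a single bond and C9-N7 drops to a single bond.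

The one change between the two reactions is the group on C2. In the nitro member, this is a nitro group, joined to C2 through its nitrogen. In the cyclopentyl member, it is a cyclopentyl group, joined to C2 through a ring carbon. That saturated ring has five carbons. C2 is neither end of the bond that forms nor of the bond that breaks; it stands next to C4, the carbon that gives up H4. Each product is a dienamine: N7 carries the former H4 and its methyl group, C5-C9 is the double bond nearest nitrogen, and C4 is a methylene end on C2, which keeps its nitro or cyclopentyl group.

Both kinds of energy rest on the geometries computed at B3LYP-D3(BJ)/def2-SVP, and the harmonic frequencies are computed there too; gaps of 1.0 kcal/mol or less are left uncalled; the numbers compared are barriers at B3LYP-D3(BJ)/def2-SVP in the gas phase; a barrier means, for both members, the height above the reactant at its lowest located minimum; a free energy here means 298.15 K and an ideal gas at 1 atm for every molecule. For the nitro member the barrier in electronic energy is 26.5 kcal/mol, for the cyclopentyl member it is 25.6 kcal/mol: the two lie 0.9 kcal/mol apart, too close to call. In free energy the barrier is 24.3 kcal/mol for the nitro member and 23.1 kcal/mol for the cyclopentyl member; the gap is 1.2 kcal/mol, and the lower barrier is the cyclopentyl member's. The change from electronic energy to free energy moves the nitro member's barrier by -2.2 kcal/mol and the cyclopentyl member's by -2.5 kcal/mol; the gap, the cyclopentyl member's barrier less the nitro member's, goes from -0.9 kcal/mol to -1.2 kcal/mol: a move of 0.3 kcal/mol. Over 163 counted pairs, made of 135 reactions of this class, by size, the median move is 1.9 kcal/mol for a barrier and 0.3 kcal/mol for a gap, and eight gaps of ten move by 0.7 kcal/mol or less; where the gap is called in electronic energy, in 91 pairs, the order holds in free energy in 83, turns in none and is too close to call in 8; the class's count takes in this pair too. Where a further pair of the class comes in, the estimate of the gap in free energy is the gap in electronic energy, to within 0.7 kcal/mol in eight cases of ten; against a gap's 0.3 kcal/mol, a barrier's own median move is 1.9 kcal/mol: twice as much or more; these numbers leave aside how near the harmonic treatment comes to the truth. The gap of this pair moves by 0.3 kcal/mol, which lies within the 0.7 kcal/mol that covers eight cases of ten; too close to call in electronic energy, the pair's order is called in free energy: the cyclopentyl member has the lower barrier.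

How often such an estimate holds was counted on some computed cases of the class; for further cases it may hold less often.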